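Looking at `COC(OC)[C@H:9]1[O:7][C:3](=O)[C:1]1(C)C>>COC(OC)[CH:9]=[C:1](C)C.O=[C:3]=[O:7]`, which bonds change in this step, and what sits at the atoms that react?

C1-C3 and C9-O7 are the two bonds that break, and none forms.

As drawn, from left to right, this step is a loss of carbon dioxide from a beta-lactone ([2+2] cycloreversion to an alkene).

The reactant has a four-membered ring made of C1, C3, O7 and C9. C3 is the carbonyl carbon of the lactone: it is bonded to C1 and O7 and carries a doubly bound oxygen of its own. C1 carries two methyl groups and no hydrogen. C9 is the drawn stereocentre, and it carries one hydrogen and a dimethoxymethyl group, whose carbon bears two methoxy groups and a hydrogen. Two molecules stand on the right of the arrow. One is an alkene: C1-C9 rises to a double bond, and C9 is no stereocentre there. The other is carbon dioxide: O7-C3 rises to a double bond, which gives C3 two double bonds to oxygen.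

Nothing was optimised in a solvent model: the gas-phase geometries are kept, and the energy in such a model is computed on them as they are; each barrier stands above the reactant at its lowest located minimum; one level serves throughout, B3LYP-D3(BJ)/def2-SVP, and the energies are electronic. This step's barrier is 40.3 kcal/mol in the gas phase and 38.2 kcal/mol in a conductor-like polarizable continuum model of acetonitrile, and the shift is -2.1 kcal/mol. Looking at all 172 counted steps of this class, the barrier shifts by a median of -4.1 kcal/mol, in eight of ten steps by -6.8 kcal/mol to -0.6 kcal/mol; this step, itself counted, lies within that span. If a further step of this class is in question, the barrier in the conductor-like model of acetonitrile is estimated as the one in the gas phase less 4.1 kcal/mol, the margin being 3.5 kcal/mol, the span's greatest distance from the median; the margin takes up the spread of the shift: how near a continuum model comes to a real solvent is another matter; at 3.5 kcal/mol the margin is over half of the median's 4.1 kcal/mol: the rule says which way the barrier shifts rather than how far. This step's barrier by the rule is 40.3 kcal/mol less 4.1 kcal/mol, which is 36.2 kcal/mol, beside 38.2 kcal/mol computed in the conductor-like model of acetonitrile, and that leaves 2.0 kcal/mol, inside the margin; with nothing taken off the gap would be 2.1 kcal/mol.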